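Straight off the drawing `CC(=O)OC[C:7](=[O:9])[N-:8][N+:1]#[C:5]c1ccccc1>>CC(=O)OC[c:7]1[o:9][c:5](-c2ccccc2)[n:1][n:8]1`, the groups on the reacting atoms: C5 carries a phenyl group and C7 carries an acetoxymethyl group. As drawn, from left to right, this step is a ring closure of an N-acyl nitrile imine to a 1,3,4-oxadiazole.

Now the reactant, along the reacting chain. C7 is a carbonyl carbon, with a double bond to O9, a single bond to N8, and the acetoxymethyl group as its third neighbour. N8 carries the formal negative charge and has two neighbours, C7 and N1. N1 carries the formal positive charge and is drawn with a triple bond to C5. C5 has two neighbours, N1 and a carbon of the phenyl group. The chain runs O9, C7, N8, N1, C5: five atoms in a row, with O9 and C5 at its two ends and unbonded in the reactant. The ester oxygen of the acetoxymethyl group is joined to C7 through a methylene, and no bond of that group changes. The phenyl group also comes through unchanged.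

One bond is new: C5-O9 forms, and it joins the two ends of the chain into a five-membered ring. No bond breaks. The other three changes are changes of order. C7-O9 drops to a single bond, N8-C7 rises to a double bond, and C5-N1, drawn triple in the reactant, is a double bond in the ring. The nitrogen-nitrogen bond is drawn single on both sides. Both formal charges are gone, and the product is neutral as drawn. C7 now bears O9, N8 and the acetoxymethyl group; C5 bears O9, N1 and the phenyl group.

Both barriers are electronic energies in the gas phase, counted from the reactant at its lowest located minimum, on geometries from B3LYP-D3(BJ)/def2-SVP. The barrier of this step: 7.1 kcal/mol at B3LYP-D3(BJ)/def2-SVP; 5.6 kcal/mol at ωB97M-V/def2-TZVP; the move, -1.5 kcal/mol. Eight of ten of the 49 steps of its class computed alike show a move between -2.2 kcal/mol and -1.3 kcal/mol, with a median of -1.4 kcal/mol: this step lies inside that span. A next step of this class computed alike: its barrier at B3LYP-D3(BJ)/def2-SVP plus the class's median, give or take 0.8 kcal/mol, is what to expect at ωB97M-V/def2-TZVP: it held in eight of ten or more of these steps. For this step the sum is 5.7 kcal/mol and the barrier at ωB97M-V/def2-TZVP 5.6 kcal/mol: 0.1 kcal/mol apart, within the allowance; taken as it is, the barrier at B3LYP-D3(BJ)/def2-SVP misses that at ωB97M-V/def2-TZVP by 1.5 kcal/mol; this step is itself among the 49 steps counted.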